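Start with what sits on the reacting atoms in `Clc1ccc([C:1]#[N+:8][S-:3])cc1.C[C:2]#[C:7]C=O>>C[c:2]1[s:3][n:8][c:1](-c2ccc(Cl)cc2)[c:7]1C=O`. C1 carries the chlorophenyl ring and is triply bonded to N8, and N8 carries S3, with a formal plus on nitrogen and a formal minus on sulfur. In the other molecule C2 carries a methyl group, C7 carries the aldehyde group, and a triple bond joins C2 to C7. The new bonds are C1-C7 and S3-C2, so sulfur ends up on the carbon with the methyl group, and C1 ends up on the carbon with the aldehyde group. The product on the right is a five-membered ring with sulfur and nitrogen side by side, and the methyl group, the aldehyde group and the chlorophenyl ring all stay on it.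

The step drawn here, read from left to right, is a 1,3-dipolar cycloaddition of a nitrile sulfide to an alkyne.

The forecaster reasoned that the dipole would be very reactive. It reasoned that the aldehyde group would polarise the triple bond and leave the alkyne electron-poor. It expected a barrier under that of an unactivated alkyne. The forecaster reasoned that two pi bonds would be traded for two sigma bonds. It argued that the new ring would be aromatic at once and that the dipole would be an unstable starting point. The forecaster expected a strongly exothermic step.

A chemist wants the height of the climb first. The level is ωB97M-V/def2-TZVP//B3LYP-D3(BJ)/def2-SVP in the gas phase and the energies are given in electronic energy, unless something else is named; a barrier is counted from the separated molecules. The calculation puts the step at a barrier of 7.1 kcal/mol in electronic energy above the separated molecules at ωB97M-V/def2-TZVP//B3LYP-D3(BJ)/def2-SVP in the gas phase. The blind forecast of 11.0 kcal/mol for the barrier in electronic energy above the separated molecules at ωB97M-V/def2-TZVP//B3LYP-D3(BJ)/def2-SVP in the gas phase lies 3.9 kcal/mol over the calculated value.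

Now hold the geometries fixed and swap the method used for the energy. On the geometries optimised at B3LYP-D3(BJ)/def2-SVP, the saddle point's and those of the minima on both sides, the barrier in electronic energy above the separated molecules in the gas phase comes to 4.0 kcal/mol at B3LYP-D3(BJ)/def2-SVP, 3.2 kcal/mol at PBE0-D3(BJ)/def2-SVP, 4.7 kcal/mol at PBE0-D3(BJ)/def2-TZVP, 7.8 kcal/mol at ωB97X-D/def2-SVP and 7.1 kcal/mol at ωB97M-V/def2-TZVP. Each of those can be read against the level that the geometries came from. For the first comparison, going from B3LYP-D3(BJ)/def2-SVP to PBE0-D3(BJ)/def2-SVP//B3LYP-D3(BJ)/def2-SVP, in electronic energy in the gas phase, moves the barrier, counted from the separated molecules, by 0.8 kcal/mol, which counts as about the same. Likewise, going from B3LYP-D3(BJ)/def2-SVP to PBE0-D3(BJ)/def2-TZVP//B3LYP-D3(BJ)/def2-SVP, in electronic energy in the gas phase, moves the barrier, counted from the separated molecules, by 0.8 kcal/mol, which counts as about the same. Then, going from B3LYP-D3(BJ)/def2-SVP to ωB97X-D/def2-SVP//B3LYP-D3(BJ)/def2-SVP, in electronic energy in the gas phase, raises the barrier, counted from the separated molecules, by 3.8 kcal/mol.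

Last comes the solvent, with four treatments to set beside the bare molecules. Going from the gas phase to a conductor-like polarizable continuum model of acetonitrile at B3LYP-D3(BJ)/def2-SVP, in electronic energy, raises the barrier, counted from the separated molecules, by 3.9 kcal/mol. Next, going from the gas phase to the SMD (solvation model based on density) continuum model of acetonitrile at B3LYP-D3(BJ)/def2-SVP, in electronic energy, raises the barrier, counted from the separated molecules, by 4.8 kcal/mol. For the other solvent, going from the gas phase to a conductor-like polarizable continuum model of toluene at B3LYP-D3(BJ)/def2-SVP, in electronic energy, raises the barrier, counted from the separated molecules, by 1.9 kcal/mol. Finally, going from the gas phase to the SMD (solvation model based on density) continuum model of toluene at B3LYP-D3(BJ)/def2-SVP, in electronic energy, raises the barrier, counted from the separated molecules, by 3.6 kcal/mol.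

That leaves the place where the step leads. The path shows a -77.2 kcal/mol reaction energy in electronic energy between the minima at the two ends of the path at ωB97M-V/def2-TZVP//B3LYP-D3(BJ)/def2-SVP in the gas phase. The calculation also gives a -67.3 kcal/mol reaction energy in electronic energy between the minima at the two ends of the path at B3LYP-D3(BJ)/def2-SVP in the gas phase. The whole reaction comes to a -88.6 kcal/mol reaction energy in electronic energy between the separate, relaxed molecules of the two sides at ωB97M-V/def2-TZVP//B3LYP-D3(BJ)/def2-SVP in the gas phase. The blind forecast of -69.0 kcal/mol for the reaction energy in electronic energy between the separate, relaxed molecules of the two sides at ωB97M-V/def2-TZVP//B3LYP-D3(BJ)/def2-SVP in the gas phase lies 19.6 kcal/mol over the calculated value.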